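In `C[N-:8][N+:1]#[C:7]C(F)(F)F` a methyl group sits on N8 and a trifluoromethyl group on C7, with N1 standing between them and carrying the positive formal charge. In `CC[CH:9]=[C:4](C)C` C4 carries two methyl groups, while C9 carries an ethyl group and a hydrogen.

The two molecules join as `C[N-:8][N+:1]#[C:7]C(F)(F)F.CC[CH:9]=[C:4](C)C>>CC[C@H:9]1[N:8](C)[N:1]=[C:7](C(F)(F)F)[C:4]1(C)C`. Which bonds must change? C7-C4 and N8-C9 are the new bonds, and C4-C9 drops to a single bond. The triple bond C7-N1 of the drawn reactant appears as a double bond in the drawn product. The product holds a five-membered ring of C9, N8, N1, C7 and C4, and the formal charges on N8 and N1 are gone.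

The step drawn here, read from left to right, is a 1,3-dipolar cycloaddition of a nitrile imine to an alkene.

At the saddle point the reacting atoms form a ring of five atoms. This saddle point and the minima on both sides were optimised at B3LYP-D3(BJ)/def2-SVP, in gas phase, and every other level below is a single point on those geometries. Two questions stay open. How far does the number for this barrier differ from level to level, and how high is the barrier at each of them?

Unless something else is named, barriers are counted from the separated molecules and given in electronic energy, in the gas phase, at B3LYP-D3(BJ)/def2-SVP.

What happens when the functional stays and the basis set is exchanged? In electronic energy in the gas phase, the change from B3LYP-D3(BJ)/def2-SVP to B3LYP-D3(BJ)/6-31G(d)//B3LYP-D3(BJ)/def2-SVP moves the barrier, counted from the separated molecules, by 0.5 kcal/mol: the two values count as about the same.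

Two further levels replace functional and basis set alike. What does each of them do to the same saddle point? In electronic energy in the gas phase, the change from B3LYP-D3(BJ)/def2-SVP to ωB97M-V/def2-TZVP//B3LYP-D3(BJ)/def2-SVP raises the barrier, counted from the separated molecules, by 5.7 kcal/mol. The remaining level comes next, on the same geometries: in electronic energy in the gas phase, the change from B3LYP-D3(BJ)/def2-SVP to ωB97X-D/6-311+G(d,p)//B3LYP-D3(BJ)/def2-SVP raises the barrier, counted from the separated molecules, by 4.6 kcal/mol.

That settles the shifts, and the heights themselves come now, beginning with the level of the geometry. The step has a barrier of 2.4 kcal/mol at B3LYP-D3(BJ)/def2-SVP in the gas phase, in electronic energy, above the separated molecules.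

The first single point gives the step a barrier of 1.9 kcal/mol at B3LYP-D3(BJ)/6-31G(d)//B3LYP-D3(BJ)/def2-SVP in the gas phase, in electronic energy, above the separated molecules. The same saddle point also has a barrier of 9.8 kcal/mol at B3LYP-D3(BJ)/6-31G(d)//B3LYP-D3(BJ)/def2-SVP in the gas phase, in electronic energy, above the complex of the two partners. The depth of the complex is no sharp number here: in a double-zeta basis close partners borrow each other's basis functions, and that lowers both the complex and the transition state by a few kcal/mol against the separated molecules.

The second single point gives the step a barrier of 8.1 kcal/mol at ωB97M-V/def2-TZVP//B3LYP-D3(BJ)/def2-SVP in the gas phase, in electronic energy, above the separated molecules. The third gives it a barrier of 7.0 kcal/mol at ωB97X-D/6-311+G(d,p)//B3LYP-D3(BJ)/def2-SVP in the gas phase, in electronic energy, above the separated molecules.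

One question remains: what separates the two ends of the step, the two starting molecules and the ring? The optimised structures themselves come with a reaction energy of -69.9 kcal/mol at B3LYP-D3(BJ)/def2-SVP in the gas phase, in electronic energy, between the separate, relaxed molecules of the two sides. The first single point gives a reaction energy of -69.8 kcal/mol at B3LYP-D3(BJ)/6-31G(d)//B3LYP-D3(BJ)/def2-SVP in the gas phase, in electronic energy, between the separate, relaxed molecules of the two sides. The second single point gives a reaction energy of -74.6 kcal/mol at ωB97M-V/def2-TZVP//B3LYP-D3(BJ)/def2-SVP in the gas phase, in electronic energy, between the separate, relaxed molecules of the two sides. The third gives a reaction energy of -75.4 kcal/mol at ωB97X-D/6-311+G(d,p)//B3LYP-D3(BJ)/def2-SVP in the gas phase, in electronic energy, between the separate, relaxed molecules of the two sides.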